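The question is how high the barrier of the step `C=[N:9][C@H:4](N)[N:7](C)[CH:5]=C>>C/[N:7]=[CH:4]/N.C=[N:9][CH:5]=C` stands and what its transition state looks like.

The forecaster could see the structures, the bonds that change, the level and the medium; it could see no number of the calculation. In the reactant `C=[N:9][C@H:4](N)[N:7](C)[CH:5]=C`, C4 is bonded to an amino group, to N7 and to the imine nitrogen N9. N7 carries a methyl group and C5, the inner carbon of a vinyl group. C5-N9 forms, N7-C5 breaks, C4-N9 breaks, and C4-N7 rises to a double bond. The products are `C/[N:7]=[CH:4]/N` and `C=[CH:5][N:9]=C`. At the transition state the reacting atoms N9, C4, N7 and C5 form a ring of four atoms.

The forecaster reasoned that the lone pair on N9 would reach toward C5. It thought that C5 would be a poor target, and that taking on a nitrogen while losing its own should be costly. It argued that a four-centre array should have poor orbital overlap. It expected the nitrogen lone pairs to soften the process, so the barrier should stay clear of the very large values of purely thermal four-centre exchanges. It expected the lone pairs of the amino group and of N7 to weaken C4-N9. At the transition state it expected C5-N9 to be still long and N7-C5 to be stretched. The forecaster concluded that the cleavage of C4-N9 should be advanced and the formation of C5-N9 incomplete. The two should balance, and the transition state should sit near the middle of the path.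

Unless something else is named, an energy here is an electronic energy at ωB97M-V/def2-TZVP on geometries from B3LYP-D3(BJ)/def2-SVP in the gas phase, and a barrier is counted from the minimum at the reactant end of the path. The transition state has a single imaginary frequency of 413i cm-1, and the path has a single stage. The step carries a 5.4 kcal/mol reaction energy in electronic energy between the minima at the two ends of the path at ωB97M-V/def2-TZVP//B3LYP-D3(BJ)/def2-SVP in the gas phase. The climb comes out as a 63.7 kcal/mol barrier in electronic energy above the minimum at the reactant end of the path at ωB97M-V/def2-TZVP//B3LYP-D3(BJ)/def2-SVP in the gas phase. The blind forecast of 38.0 kcal/mol for the barrier in electronic energy above the minimum at the reactant end of the path at ωB97M-V/def2-TZVP//B3LYP-D3(BJ)/def2-SVP in the gas phase came out 25.7 kcal/mol too low.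

Now the geometry. The product end of the path has C5-N9 at 1.40 Å at the product end of the path, and the transition state has C5-N9 at 1.54 Å at the transition state. The forecast of 2.00 Å for C5-N9 came out 0.46 Å too long. The reactant end of the path has N7-C5 at 1.39 Å at the reactant end of the path, and the transition state has N7-C5 at 1.81 Å at the transition state. The forecast of 1.85 Å for N7-C5 came out 0.04 Å too long, which counts as a hit. The third bond begins with C4-N9 at 1.46 Å at the reactant end of the path, and the transition state has C4-N9 at 1.51 Å at the transition state.

How far have the bonds come? The bond orders are of Wiberg's kind, in the IAO basis and the charges are IAO charges, at B3LYP-D3(BJ)/def2-SVP. The transition state has a C5-N9 bond order of 0.81 at the transition state, an N7-C5 bond order of 0.54 and a C4-N9 bond order of 0.84. Beside them stands a C4-N7 bond order of 1.06. The imine nitrogen appears as N9 with a charge of -0.27 e at the reactant end of the path, then N9 with a charge of -0.02 e at the transition state. The methylated nitrogen appears as N7 with a charge of -0.20 e at the reactant end of the path, then N7 with a charge of -0.39 e at the transition state. Of the stretching of the three forming and breaking bonds in the imaginary mode, N7-C5 makes up 83%. C5-N9 stands at 72% of its change in bond order at the transition state, and N7-C5 stands at 53% of its change in bond order. C4-N9 stands at 15% of its change in bond order. The cleavage of C4-N9 is thus less advanced than the forecaster expected. Along the path N7-C5 changes before C4-N9, and along the path C4-N9 lags behind C5-N9. The three forming and breaking bonds have made 47% of their change in bond order on average at the transition state. The blind forecast that the transition state would be central holds: the transition state is central.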